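In `C[Si](C)(C)[N:6]=[N+:3]=[N-:2]` the nitrogen N6 carries a trimethylsilyl group, and the terminal nitrogen N2 carries nothing beyond the chain. In `C/[CH:1]=[CH:8]/C` each of the alkene carbons C1 and C8 bears one methyl group and one hydrogen, with the methyl groups trans across the double bond. The product `C[Si](C)(C)[N:6]1[N:3]=[N:2][C@H:8](C)[C@H:1]1C` is a ring of five atoms. N6-C1 forms and N2-C8 forms, and C1-C8 and N6-N3 each drop to a single bond. At the transition state the reacting atoms likewise form a ring of five atoms.

From the structures alone, the forecaster reasoned that the two partners would be poorly matched electronically. The forecaster argued that a dialkyl alkene should offer nothing to narrow the frontier gap to the azide. It reasoned that the methyl group next to each forming bond should add to the cost, and that the silyl group on nitrogen should take a small amount away again. For the reaction energy, the forecaster expected a clear release from the conversion of two pi bonds into two sigma bonds. It thought that the stabilisation given up by the azide would offset part of this.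

A convention is needed before any energy is quoted: barriers are counted from the separated molecules; unless something else is named they are given in electronic energy, in the gas phase, at ωB97M-V/def2-TZVP//B3LYP-D3(BJ)/def2-SVP. For this saddle point the calculation gives a barrier in electronic energy above the separated molecules at ωB97M-V/def2-TZVP//B3LYP-D3(BJ)/def2-SVP in the gas phase that comes to 23.7 kcal/mol. On the height of the barrier, the blind forecast of 23.0 kcal/mol for the barrier in electronic energy above the separated molecules at ωB97M-V/def2-TZVP//B3LYP-D3(BJ)/def2-SVP in the gas phase was 0.7 kcal/mol too low, which counts as a hit. The two sides of the reaction are separated by a -25.4 kcal/mol reaction energy in electronic energy between the separate, relaxed molecules of the two sides at ωB97M-V/def2-TZVP//B3LYP-D3(BJ)/def2-SVP in the gas phase. The blind forecast of -30.0 kcal/mol for the reaction energy in electronic energy between the separate, relaxed molecules of the two sides at ωB97M-V/def2-TZVP//B3LYP-D3(BJ)/def2-SVP in the gas phase was 4.6 kcal/mol too low.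

The same saddle point can be quoted in other kinds of energy. With zero-point energy included one obtains a barrier in electronic energy with zero-point energy above the separated molecules at ωB97M-V/def2-TZVP//B3LYP-D3(BJ)/def2-SVP in the gas phase that comes to 24.8 kcal/mol. For the enthalpy, going from electronic energy to enthalpy at B3LYP-D3(BJ)/def2-SVP in the gas phase moves the barrier, counted from the separated molecules, by 0.5 kcal/mol, which counts as about the same. The free energy is a different matter: going from electronic energy to free energy (harmonic, 1 atm) at B3LYP-D3(BJ)/def2-SVP in the gas phase raises the barrier, counted from the separated molecules, by 13.2 kcal/mol. This leaves a barrier in free energy (harmonic, 1 atm) above the separated molecules at ωB97M-V/def2-TZVP//B3LYP-D3(BJ)/def2-SVP in the gas phase that comes to 36.9 kcal/mol.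

In the treatment of low modes after Grimme, the entropy of each vibration is placed between that of a harmonic oscillator and that of a free rotor, closer to the rotor the softer the vibration, while zero-point energy and enthalpy remain harmonic. Applied to this step it yields a barrier in free energy (low modes after Grimme, 1 atm) above the separated molecules at ωB97M-V/def2-TZVP//B3LYP-D3(BJ)/def2-SVP in the gas phase that comes to 37.6 kcal/mol. Changing the standard state as well, the computed value is a barrier in free energy (low modes after Grimme, 1 M) above the separated molecules at ωB97M-V/def2-TZVP//B3LYP-D3(BJ)/def2-SVP in the gas phase that comes to 35.7 kcal/mol.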